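What happens between these two molecules, and how high is the barrier of that step?

Read the groups off the drawing of the step, `[NH:4]=[CH2:1].C=[C:5]=[CH:3][CH2:2]O>>C=[C:5](/[CH:3]=[CH:2]\O)[CH2:1][NH2:4]`. In the imine, C1 is a methylene end with two hydrogens, double-bonded to N4, and N4 bears one hydrogen. The other molecule is an allene with a hydroxyl group one carbon away from its double bonds. C5 is the central allene carbon, double-bonded to C3 and to an unlabelled methylene end. C3 bears one hydrogen and is joined by a single bond to C2. C2 carries the hydroxyl group, one plain hydrogen and H2.

The steps classed with this one are steps that start from two molecules, taken from a public data set and computed anew; they share one pattern of bonds with it: a carbon-carbon bond forms, a hydrogen-nitrogen bond forms, a carbon-hydrogen bond breaks, a carbon-carbon single bond becomes a double bond, a carbon-carbon double bond becomes a single bond and a carbon-nitrogen double bond becomes a single bond. Membership goes by the changing bonds and by which of them share an atom, not by what else the molecules bear; the largest member has 10 non-hydrogen atoms.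

In this step the carbon end of the imine bonds to the central allene carbon: the new bond C1-C5 forms. C2-H2 breaks, and N4-H2 forms. C1-N4 drops to a single bond, and C5-C3 drops to a single bond. C2-C3 rises to a double bond. At the saddle point the reacting atoms C1, C5, C3, C2, H2 and N4 form a ring of six atoms. The product is an enol and a primary amine in one molecule: N4 now bears the former H2 and one other hydrogen, C5 bears the aminomethyl group through C1, and the hydroxyl group stands on the new double bond at C2.

B3LYP-D3(BJ)/def2-SVP for energies, geometries and harmonic frequencies alike, ideal gases at 298.15 K and 1 atm each; in this class two molecules meet at the saddle point, and barriers count from the separated molecules. To the electronic barrier are added the changes in zero-point energy and thermal enthalpy and the entropy term, which is minus the temperature times the change in entropy. +12.1 kcal/mol: that is the correction of this step, whose barrier is 19.2 kcal/mol in electronic energy and 31.3 kcal/mol in free energy. At the saddle point the two partners travel and tumble as one body; the free motion that is lost shows in the entropy term, +13.4 kcal/mol by itself. +11.7 kcal/mol is the median correction over 34 of the class's steps, and +10.7 kcal/mol to +12.2 kcal/mol holds four in five of them; the step told here lies inside that range. On a further step of the class add 11.7 kcal/mol to the electronic barrier and keep a margin of 1.0 kcal/mol: that held in at least four of five counted steps. Here: 30.9 kcal/mol by the sum, 31.3 kcal/mol by the calculation: 0.4 kcal/mol apart, inside the margin. With the geometries unchanged, a better level, ωB97M-V/def2-TZVP, gives this step an electronic barrier of 28.3 kcal/mol.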